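`C=C[C:3]#[N+:7][O-:1].C/[CH:8]=[N:2]/c1ccc(F)cc1`

Five atoms make up the ring in which the bonds change: C3, N7 and O1 of one partner, N2 and C8 of the other. The reaction as drawn is `C=C[C:3]#[N+:7][O-:1].C/[CH:8]=[N:2]/c1ccc(F)cc1>>C=C[C:3]1=[N:7][O:1][C@H:8](C)[N:2]1c1ccc(F)cc1`. The step drawn here, read from left to right, is a 1,3-dipolar cycloaddition of a nitrile oxide to an imine.

In the nitrile oxide, C3 carries the vinyl group and is joined by a triple bond to N7, which bears the formal positive charge. O1 is bonded to N7 and bears the formal negative charge. In the imine, C8 carries a methyl group and a hydrogen, and a double bond joins it to N2, which carries the fluorophenyl group. Two bonds form, C3-N2 and O1-C8, and they close the ring, which runs from C3 through N7, O1, C8 and N2 back to C3. C3-N7 is drawn as a triple bond on the left and as a double bond on the right, and N2-C8 drops to a single bond. In the drawn ring, O1 is bonded to N7 and C8, and N2 is bonded to C3, C8 and the fluorophenyl group. The vinyl double bond and the fluorophenyl ring are drawn alike on both sides, and neither formal charge remains on the right. The drawing leaves open how the two new bonds are timed and what height the path reaches.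

For what comes next, bond orders are Wiberg bond orders in the IAO basis. Barriers are counted from the complex of the two partners; unless something else is named they are given in electronic energy, in the gas phase, at B3LYP-D3(BJ)/def2-SVP.

Along the path, the pairs of atoms to watch are C3 with N2 and O1 with C8: at 4% of the stretch of the path in which the bonds change the electronic energy at B3LYP-D3(BJ)/def2-SVP in the gas phase is 9.5 kcal/mol above the complex of the two partners, with C3-N2 at 2.36 Å (bond order 0.08), O1-C8 at 2.60 Å (0.06). Where does the transition state lie? The transition state lies at 26% of the stretch of the path in which the bonds change. Passage over this saddle point meets a barrier of 14.9 kcal/mol in electronic energy above the complex of the two partners at B3LYP-D3(BJ)/def2-SVP in the gas phase. Beside it stands a barrier of 16.5 kcal/mol in electronic energy above the complex of the two partners at ωB97M-V/def2-TZVP//B3LYP-D3(BJ)/def2-SVP in the gas phase. How far have the two forming bonds come there? The two forming bonds have made 25% of their change in bond order at the transition state, on average: by that measure (under 40% early, over 60% late) it is early; where it lies on the way, in per cent of the stretch, is another measure.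

Do C3-N2 and O1-C8 change together or one after the other? Along the path C3-N2 changes before O1-C8. C3-N2 is half changed at 35% of the stretch of the path in which the bonds change, and O1-C8 is half changed at 65% of that stretch. The same pairs, C3 with N2 and O1 with C8, are the ones to read again: at 52% of the stretch of the path in which the bonds change the electronic energy at B3LYP-D3(BJ)/def2-SVP in the gas phase is 1.9 kcal/mol above the complex of the two partners, with C3-N2 at 1.58 Å (bond order 0.84), O1-C8 at 2.23 Å (0.36). The point at 52% of that stretch is not the path's end: its energy stands 29.5 kcal/mol above the minimum at the product end of the path. The calculation gives a reaction energy in electronic energy between the minima at the two ends of the path at B3LYP-D3(BJ)/def2-SVP in the gas phase that comes to -27.6 kcal/mol.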